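`O=[C:1]1[CH2:2][C@:5](c2ccccc2)(c2ccncc2)[O:7]1>>O=[C:1]=[O:7].c1ccc([C:5](c2ccncc2)=[CH2:2])cc1`

`O=[C:1]1[CH2:2][C@@:5](c2ccccc2)(c2ccc(Br)cc2)[O:7]1>>O=[C:1]=[O:7].Brc1ccc([C:5](c2ccccc2)=[CH2:2])cc1`

The two reactions drawn here belong to one class: read from left to right, each is a loss of carbon dioxide from a beta-lactone ([2+2] cycloreversion to an alkene).

The one change between the two structures is an aryl group on C5: a pyridine ring attached para to its nitrogen in the 4-pyridyl member, and a benzene ring with bromine para to the point of attachment in the 4-bromophenyl member. The rest of the skeleton is drawn alike. Each reactant is built on a four-membered lactone ring of three carbons and one oxygen. Within that ring, C1 is the carbonyl carbon, with its carbonyl oxygen outside the ring; C2 is a methylene; C5 carries two aryl groups and no hydrogen; O7 is the ring oxygen, joined to both C5 and C1. Beside the varied group, C5 carries a phenyl ring in both members.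

In the 4-pyridyl member and the 4-bromophenyl member alike, two bonds break, C2-C1 and C5-O7, and the ring comes apart into two molecules. C2-C5 rises to a double bond, and O7-C1 rises to a double bond. The varied group stands directly on a reacting atom, and its own ring carries none of these bonds.

The products are carbon dioxide, made of C1, O7 and the carbonyl oxygen, and an alkene with C2 as its methylene end. On C5, that alkene carries phenyl and 4-pyridyl in the 4-pyridyl member, and phenyl and 4-bromophenyl in the 4-bromophenyl member.

No lower barrier is named where the two lie within 1.0 kcal/mol; the energies in both media rest on the geometries optimised in the gas phase; the two barriers have one kind of zero: the reactant at its lowest located minimum; the barriers are told in electronic energy, all of them at B3LYP-D3(BJ)/def2-SVP.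

In the gas phase, the 4-pyridyl member has a barrier of 29.2 kcal/mol and the 4-bromophenyl member one of 27.2 kcal/mol: the two lie 2.0 kcal/mol apart, and the 4-bromophenyl member has the lower barrier.

In a conductor-like polarizable continuum model of toluene the calculation gives 26.3 kcal/mol for the 4-pyridyl member and 23.7 kcal/mol for the 4-bromophenyl member; the 4-bromophenyl member's is the lower by 2.6 kcal/mol.

The barriers move by -2.9 kcal/mol for the 4-pyridyl member and by -3.5 kcal/mol for the 4-bromophenyl member between the gas phase and the conductor-like model of toluene; with its sign, as the 4-bromophenyl member's barrier less the 4-pyridyl member's, the gap reads -2.0 kcal/mol and then -2.6 kcal/mol: a move of 0.6 kcal/mol.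

With 196 pairs of 106 reactions of this class counted, barriers move by 2.2 kcal/mol in the median, gaps by 0.8 kcal/mol, each taken without its sign; in eight of ten pairs the gap moves by 1.6 kcal/mol at most; among the 151 pairs with a called gap in the gas phase the order is the same in the conductor-like model of toluene for 145, the other way round for none and too close to call for 6; the count holds this pair too.

With a further pair of the class in view, what the gap is in the gas phase serves as the estimate in the conductor-like model of toluene, and 1.6 kcal/mol is what eight of ten keep within; against a gap's 0.8 kcal/mol, a barrier's own median move is 2.2 kcal/mol: twice as much or more; the 1.6 kcal/mol comes from the spread of the gaps' moves and holds nothing of the error of the continuum model.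

With 0.6 kcal/mol, the move of this pair's gap lies within the 1.6 kcal/mol that eight of ten keep; the pair's order holds: the 4-bromophenyl member has the lower barrier in the gas phase and in the conductor-like model of toluene.

How often such an estimate holds was counted on some computed cases of the class; for further cases it may hold less often.

With the geometries unchanged, a better level, ωB97M-V/def2-TZVP, gives gas-phase barriers of 36.8 kcal/mol for the 4-pyridyl member and 34.8 kcal/mol for the 4-bromophenyl member.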